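`C=C[C:4]#[N+:5][O-:8].FC(F)(F)/[N:9]=[CH:1]/c1ccccc1>>C=C[C:4]1=[N:5][O:8][C@H:1](c2ccccc2)[N:9]1C(F)(F)F`

`C[C:4]#[N+:5][O-:8].FC(F)(F)/[N:9]=[CH:1]/c1ccccc1>>C[C:4]1=[N:5][O:8][C@H:1](c2ccccc2)[N:9]1C(F)(F)F`

Read from left to right, both reactions drawn here are of one class: each is a 1,3-dipolar cycloaddition of a nitrile oxide to an imine.

The single change between the two structures is the group on C4: a vinyl group in the vinyl member, a methyl group in the methyl member. That group is bonded directly to C4, an atom that gains a bond in the reaction. Each member starts from a nitrile oxide, in which C4 is triple-bonded to N5, and N5, formally positive, is bonded to O8, formally negative. The partner is the same imine in both members: N9 is double-bonded to C1, N9 carries a trifluoromethyl group, and C1 carries a phenyl group and one hydrogen. In both members two bonds form, C4-N9 and O8-C1. No bond breaks as drawn. C4-N5 drops to a double bond and N9-C1 drops to a single bond. The products are rings of five atoms, in the sequence C4, N5, O8, C1, N9, and they carry no formal charges. On the ring, C4 bears the vinyl group in the vinyl member's product and the methyl group in the methyl member's product, N9 bears the trifluoromethyl group, and C1 is a stereocentre bearing the phenyl group. The double bond of the vinyl group is drawn unchanged in the vinyl member's product.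

Two barriers that lie 1.0 kcal/mol or less apart count as too close to call; a barrier means, for both members, the height above the separated molecules; one set of geometries, from B3LYP-D3(BJ)/def2-SVP, serves both levels; electronic energy and the gas phase hold for every barrier here.

For the vinyl member the barrier at M06-2X/def2-TZVP is 14.8 kcal/mol, for the methyl member it is 13.6 kcal/mol: the two lie 1.2 kcal/mol apart, and the methyl member has the lower barrier.

The vinyl member comes to a barrier of 11.1 kcal/mol at ωB97M-V/def2-TZVP, the methyl member to one of 10.0 kcal/mol; between the two lies a gap of 1.1 kcal/mol, the methyl member being the lower.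

Going from M06-2X/def2-TZVP to ωB97M-V/def2-TZVP, the barrier of the vinyl member moves by -3.7 kcal/mol, that of the methyl member by -3.6 kcal/mol; with its sign, as the methyl member's barrier less the vinyl member's, the gap reads -1.2 kcal/mol and then -1.1 kcal/mol: a move of 0.1 kcal/mol.

Across 79 counted pairs of 66 reactions in this class, barriers move by 2.6 kcal/mol in the median, gaps by 0.7 kcal/mol, each taken without its sign; in eight of ten pairs the gap moves by 1.0 kcal/mol at most; of the 63 pairs whose gap is called at M06-2X/def2-TZVP, the order is kept at ωB97M-V/def2-TZVP by 55, turned round by none and too close to call for 8; this pair is one of those counted.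

If a further pair of this class is in question, the gap at ωB97M-V/def2-TZVP is usually found within 1.0 kcal/mol of the gap at M06-2X/def2-TZVP; the barriers themselves move at least twice as far: 2.6 kcal/mol in the median against 0.7 kcal/mol; how true either level is lies outside these numbers.

This pair's gap moves by 0.1 kcal/mol, within the 1.0 kcal/mol that eight of ten keep; and the order stands: the lower barrier is the methyl member's at M06-2X/def2-TZVP and at ωB97M-V/def2-TZVP.

How often such an estimate holds was counted on some computed cases of the class; for further cases it may hold less often.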